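I start with what the forecaster had in front of it. It had no number from the calculation: no energy, no length, no bond order. It did have the structures, the bonds that change, the level and the medium. So do I, for now. The step as drawn is `c1ccc([N+:9](=[CH2:6])[O-:2])cc1.C/[CH:3]=[CH:4]\[N+](=O)[O-]>>C[C@H:3]1[O:2][N:9](c2ccccc2)[CH2:6][C@H:4]1[N+](=O)[O-]`.

The step drawn here, read from left to right, is a 1,3-dipolar cycloaddition of a nitrone to an alkene.

Partner A is `[CH2:6]=[N+:9]([O-:2])c1ccccc1`, which bears O2, C6 and N9, and partner B is `C/[CH:3]=[CH:4]\[N+](=O)[O-]`, which bears C3 and C4.

Now I read the drawing. In partner A, N9 stands between O2 and C6 and carries the phenyl ring. O2 bears the negative formal charge and N9 the positive one. In partner B, C3 carries the methyl group and C4 carries the nitro group. C3 and C4 are joined by the double bond. Two bonds form: C6-C4 and O2-C3. C6-N9 drops to a single bond. C4-C3 drops to a single bond. The product ring has five atoms: O2, N9, C6, C4 and C3. I commit to that ring and go on.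

Next comes the forecaster's line of thought, step by step. The forecaster reasoned that the nitro group would make the alkene strongly electron-poor. It reasoned that the filled orbital of partner A would meet the empty orbital of partner B. The forecaster thought the nitro group would lower that empty orbital a great deal. That should keep the barrier down. It thought the methyl group on C3 would add slightly to the barrier. The forecaster reasoned that charge passing from partner A should collect on C4. It expected C6-C4 to be the shorter bond at the transition state, and it expected O2-C3 to remain the longer one. The forecaster concluded that the transition state should be early, since the barrier should be low and the reaction strongly exothermic.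

Now I turn to the calculation. I start with the orbitals, pairing each filled one with the other partner's empty one. The gap from the HOMO of partner B to the LUMO of partner A at B3LYP-D3(BJ)/def2-SVP, 6.4 eV, is larger than the gap from the HOMO of partner A to the LUMO of partner B at B3LYP-D3(BJ)/def2-SVP, 3.7 eV.

I want the height of the climb next. Unless something else is named, barriers are counted from the separated molecules and given in electronic energy, in the gas phase, at ωB97M-V/def2-TZVP//B3LYP-D3(BJ)/def2-SVP. The calculation gives a barrier that comes to 3.0 kcal/mol in electronic energy above the separated molecules at ωB97M-V/def2-TZVP//B3LYP-D3(BJ)/def2-SVP in the gas phase. The blind forecast of 11.0 kcal/mol for the barrier in electronic energy above the separated molecules at ωB97M-V/def2-TZVP//B3LYP-D3(BJ)/def2-SVP in the gas phase was 8.0 kcal/mol too high.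

What about the overall energy change? The step comes with a -41.7 kcal/mol reaction energy in electronic energy between the separate, relaxed molecules of the two sides at ωB97M-V/def2-TZVP//B3LYP-D3(BJ)/def2-SVP in the gas phase.

I move on to the path itself, which runs through the exo transition state. The path has a single stage, and along the path O2-C3 and C6-C4 change together.

I take the new carbon-carbon bond. The optimised structure has C6-C4 measuring 2.26 Å at the transition state. The forecast of 2.18 Å for C6-C4 was 0.08 Å too short, which counts as a hit.

I take the new carbon-oxygen bond. Here the computed geometry has O2-C3 measuring 2.02 Å. The forecast of 2.32 Å for O2-C3 was 0.30 Å too long. The guess that C6-C4 would be the shorter bond at the transition state does not hold: O2-C3 is the shorter one.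

For scale, the closed ring has C6-C4 measuring 1.54 Å at the product end of the path and O2-C3 measuring 1.43 Å.

Now I look at bond orders and charges. Bond orders are Wiberg bond orders in the IAO basis and charges are IAO charges, at B3LYP-D3(BJ)/def2-SVP. For the two forming bonds I find C6-C4 with a bond order of 0.32 at the transition state and O2-C3 with a bond order of 0.38. In the old framework I find C6-N9 with a bond order of 1.41, C4-C3 with a bond order of 1.42 and N9-O2 with a bond order of 1.18.

Charge comes next, partner by partner. Partner A has given up 0.07 e of charge at the transition state, and partner B has taken up 0.07 e of charge at the transition state.

How far has each new bond come? C6-C4 has made 31% of its change in bond order at the transition state, and O2-C3 has made 39% of its change in bond order. On average the two forming bonds stand at 35% of their change in bond order.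

That brings me to the position on the path: the blind forecast that the transition state would be early holds: the transition state is early.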